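Student: How would I estimate the height of the barrier for this fragmentation, and where its transition state lies?

The problem as set is this. Take the step `[H]/N=[C:7](C)\[C:6](C)=[C:2](\N)[O:9]C>>[H]/N=[C:7](/C)[O:9]C.C[C:6]#[C:2]N`. What is the barrier above the reactant, and is the transition state early, central or late? Bond orders (Wiberg, IAO basis) and IAO charges are ours, at B3LYP-D3(BJ)/def2-SVP on the geometries of the RGD1 data set. The saddle point and the energies are that set's own: electronic energies at B3LYP-D3/TZVP in the gas phase, each side as the set optimised it, each molecule on its own. The set assigned the saddle point to this reaction with a trained classifier, and it reports no path followed from it at a DFT level.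

Read the structures to begin with. In the reactant, the methoxy oxygen O9 sits on C2, and C2 is doubly bonded to C6, which carries C7, the imine carbon. In the products, O9 is attached to C7, and C2 and C6 share a triple bond. So C7-O9 forms, while C6-C7 breaks and C2-O9 breaks. The reacting atoms C2, C6, C7 and O9 make a ring of four atoms at the transition state.

What would one say without a computer? The forecaster reasoned that a four-centre rearrangement with oxygen bridging two carbons should be costly. It thought that the amino group on C2 and the imine nitrogen on C7 would ease the cost somewhat. The forecaster expected the breaking carbon-oxygen bond to be stretched but not severed, and it expected the forming one to be the longer of the two.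

Now the calculation. The climb comes out as a 76.6 kcal/mol barrier above the reactant. On the height: the blind forecast of 50.0 kcal/mol for the barrier lies 26.6 kcal/mol under the calculated value. The two sides differ by a reaction energy of 31.5 kcal/mol, and the way back has a reverse barrier of 45.1 kcal/mol above the separate products.

For the geometry, the optimised saddle point has C7-O9 at 1.65 Å and C6-C7 at 1.60 Å and C2-O9 at 2.20 Å at the transition state. The forecast of 2.05 Å for C7-O9 is 0.40 Å longer than the calculated value. As for the bond that oxygen gives up, the forecast of 1.92 Å for C2-O9 is 0.28 Å shorter than the calculated value.

How far has each bond come? In bond order, C2-O9 stands at 84% of its change in bond order, and C7-O9 stands at 58% of its change in bond order. For the carbon-carbon bond, C6-C7 stands at 23% of its change in bond order. On average the three forming and breaking bonds stand at 55% of their change in bond order.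

In short: a barrier of 76.6 kcal/mol above the reactant at B3LYP-D3/TZVP; a central transition state.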